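`C[C:7]#[N+:1][O-:9].C/[CH:6]=[N:2]/c1ccc(Cl)cc1`

The bonds at stake are C7-N2, O9-C6, C7-N1 and N2-C6, all labelled in `C[C:7]#[N+:1][O-:9].C/[CH:6]=[N:2]/c1ccc(Cl)cc1>>C[C:7]1=[N:1][O:9][C@H:6](C)[N:2]1c1ccc(Cl)cc1`. The step drawn here, read from left to right, is a 1,3-dipolar cycloaddition of a nitrile oxide to an imine.

Starting with the nitrile oxide: its reacting chain is C7, N1 and O9. C7 carries a methyl group and is triple-bonded to N1. N1 carries the formal plus charge and O9 the formal minus charge. N1-O9 is drawn as a single bond on both sides of the arrow.

The imine has its double bond between C6 and N2. C6 carries a methyl group and one hydrogen. N2 carries a para-chlorophenyl ring, with the chlorine on the ring carbon opposite the one bonded to N2. As drawn, the methyl group on C6 and the aryl ring on N2 lie trans across that double bond.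

Now the changes. C7-N2 forms, joining the carbon end of the nitrile oxide to the imine nitrogen. O9-C6 forms, joining the oxygen end to the imine carbon. Those are the two new bonds, and nothing is drawn as breaking outright. C7-N1 drops to a double bond. N2-C6 drops to a single bond.

The product is a five-membered ring with no formal charges, running C7, N1, O9, C6, N2 and back to C7. C6 is now a stereocentre, bearing hydrogen, methyl, O9 and N2. N2 is a neutral ring nitrogen with three single bonds, one of them to the aryl ring.

Both barriers count from the separated molecules, at B3LYP-D3(BJ)/def2-SVP in the gas phase, with geometries and harmonic frequencies of that level; in this class two molecules meet at the saddle point. Vibrations keep half a quantum each even at absolute zero: the zero-point energy; its change on the way to the saddle point goes into the barrier. The barrier goes from 5.6 kcal/mol in electronic energy to 6.7 kcal/mol with zero-point energy: by +1.1 kcal/mol. In the 57 reactions counted for this class the median correction is +0.8 kcal/mol, four in five from +0.5 kcal/mol to +1.4 kcal/mol. What to try on a further reaction of the class: add 0.8 kcal/mol, allow a margin of 0.6 kcal/mol; at least four cases in five stayed inside that. Here: 6.4 kcal/mol by the sum, 6.7 kcal/mol by the calculation: 0.3 kcal/mol apart, inside the margin.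

How often such an estimate holds was counted on some computed cases of the class; for further cases it may hold less often.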